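We begin with what both sides share: the six-membered carbon ring, with its methyl group, its isopropenyl group and its side arm ending in a chlorobenzoate ester, stays untouched, and both phosphorus atoms stay on copper in a five-membered chelate ring. Here is the step on the board: `[CuH:3]<-1<-2(<-[P](C)(c3c([P]2(C)C)cccc3)C)<-[CH:1]([C@]2([C@H](C(COC(c3c(cccc3)Cl)=O)=C)C[C@H](C(C)=C)CC2)C)=[CH2:4]1>>[Cu:3]<-1([CH2:4][CH2:1][C@]2([C@@H](C[C@@H](CC2)C(=C)C)C(COC(=O)c2c(Cl)cccc2)=C)C)<-[P](c2ccccc2[P]1(C)C)(C)C`

What happens here is the shift of a hydride from copper to the inner carbon of a bound alkene. In the starting complex Cu3 holds bis(dimethylphosphino)benzene, and it also holds H3 and, side-on, the alkene C1-C4. C1 bears the quaternary ring carbon, and C4 is the terminal carbon. As the drawing has it, C1-H3 forms while Cu3-H3 and Cu3-C1 break. We keep Cu3-C4 on both sides, and C1-C4 ends as a single bond.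

Which way does the addition run, and what decided it? The direction of addition was fixed by the drawing and not chosen by the calculation, and the direction with Cu3 on C1 is not told here. Does the hydride go first for another group, the side-arm alkene or the ester? Whether the hydride would take another group of the molecule first was not examined. Which spin state do we assign? The complex was treated as a singlet at all three points.

Behind energies and geometries stands OrbMol v2, which is a neural network potential; it was trained to reproduce ωB97M-V/def2-TZVPD, and a small network, taught at that level on copper hydride insertions that leave copper on the inner carbon and on like steps at other metals, but on none that leave copper on the end carbon, corrected both geometries and energies. We now walk the shape along the path. Cu3-H3 moves from 1.59 Å before the step to 1.60 Å in the transition state. Cu3-C1 is 2.22 Å before the step and 2.12 Å at the transition state. C1-C4 goes from 1.36 Å before the step to 1.42 Å at the transition state, and at the saddle point C1-H3 measures 1.66 Å. After the step, C4 carries the copper and C1 carries the former H3, giving a primary alkyl on the metal. No bond lengths are quoted for the end, as too few were checked.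

We turn to the energies. Barriers count from the starting form, in gas-phase electronic energy. The forward climb is a 12.9 kcal/mol barrier. The path started from a single initial conformer. The end lies 11.3 kcal/mol below the start, which leaves 24.2 kcal/mol for the reverse step. The electronic energies include no zero-point energy, and a hydrogen moves in this step.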